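A: Read the two reactants as drawn, `C[O:9][C@H:7](C)[CH2:4][OH:6]` and `C[O:9][C@H:7](N)[CH2:4][OH:6]`. C7 carries the methoxy oxygen O9, and its neighbour C4 carries the hydroxyl oxygen O6. In the products, `C[O:9][CH2:4][C@H:7](C)[OH:6]` and `C[O:9][CH2:4][C@H:7](N)[OH:6]`, the two oxygens have exchanged carbons.

B: Then four bonds change. C7-O6 forms and C4-O9 forms, while C7-O9 breaks and C4-O6 breaks. The reacting atoms form a ring of four atoms at the transition state. Where does the varied group sit?

A: Directly on C7, an atom that takes part in one forming bond and one breaking bond. One member has a methyl group there, the other an amino group. Nothing else differs.

B: Two questions, then. How high is each barrier? And which of the four bonds, and which of the four atoms, differs between the two saddle points?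

A: A convention comes before any energy: unless something else is named, an energy here is an electronic energy at B3LYP-D3/TZVP in the gas phase, and a barrier is counted from the reactant as the data set optimised it on its own. The energies are the RGD1 data set's own, at B3LYP-D3/TZVP; the set assigned each saddle point to its reaction with a trained classifier and reports no path followed from any of them at a DFT level; bond orders and charges are ours, at B3LYP-D3(BJ)/def2-SVP on the data set's geometries. On the barriers, going from the methyl member to the amino member lowers the barrier in electronic energy at B3LYP-D3/TZVP in the gas phase (above the reactant as the data set optimised it on its own) by 10.9 kcal/mol, from 78.3 kcal/mol to 67.4 kcal/mol.

B: Does the exchange end at a different depth in the two members?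

A: In the calculation, the reaction energy in electronic energy at B3LYP-D3/TZVP in the gas phase (between the molecules of the two sides, each as the data set optimised it on its own) for the methyl member, -1.3 kcal/mol, and that for the amino member, -1.9 kcal/mol, are about the same.

B: Now the bonds. What do bond order and charge mean in what comes next?

A: On that, the bond orders are of Wiberg's kind, in the IAO basis and the charges are IAO charges, at B3LYP-D3(BJ)/def2-SVP on the data set's geometries. The varied group stands on C7. The bond to ask about is C7-O9, against its partner on the same carbon. For methyl, at the transition state of the methyl member, C7-O9 is further along than C7-O6. For amino, at the transition state of the amino member, C7-O9 is further along than C7-O6.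

B: And C7-O9 against the other breaking bond, C4-O6?

A: Here the two pictures can be set side by side: C7-O9 and C4-O6 are about equally far along at the transition state of the methyl member, while at the transition state of the amino member, C7-O9 is further along than C4-O6.

B: What about the two forming bonds of the methyl member?

A: C4-O9 and C7-O6 are about equally far along at the transition state of the methyl member.

B: How evenly do the four bonds change, and what is their average?

A: On evenness, the synchronicity at the transition state of the amino member, 0.74, is smaller than that at the transition state of the methyl member, 0.83. On the average, the mean share of their change in bond order that the four forming and breaking bonds have made at the transition state of the methyl member, 49%, and that at the transition state of the amino member, 50%, are about the same, and the transition state is central in both members.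

B: Then the charges, beginning at the substituted carbon.

A: At C7, the charge on C7 at the transition state of the methyl member, 0.14 e, is more negative than that at the transition state of the amino member, 0.18 e. At the oxygen that C7 gives up, the charge on O9 at the transition state of the amino member, -0.55 e, is more negative than that at the transition state of the methyl member, -0.52 e.

B: And the other carbon with its oxygen?

A: For C4, the charge on C4 at the transition state of the methyl member, -0.01 e, is more positive than that at the transition state of the amino member, -0.04 e. For O6, the charge on O6 at the transition state of the methyl member, -0.66 e, is more positive than that at the transition state of the amino member, -0.73 e.

B: Does the charge on O6 go along with the barrier in this pair?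

A: In this pair the lower barrier in electronic energy at B3LYP-D3/TZVP in the gas phase goes with the more negative charge on O6 at the transition state.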